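`CC(=O)OC[C:13]1=[CH:2][CH:3]=[C:12](C)[CH2:10][CH2:5]1.Cl[C:7]#[CH:4]`

One position varies in this case: the group on C13, a ring carbon of a methylated cyclohexadiene. Four groups are tried there, acetoxymethyl, propyl, ethoxy and ethyl, and nothing else in the reactants changes. The acetoxymethyl member serves as the drawn example: `CC(=O)OC[C:13]1=[CH:2][CH:3]=[C:12](C)[CH2:10][CH2:5]1.Cl[C:7]#[CH:4]>>CC(=O)OC[c:13]1[cH:2][cH:3][c:12](C)[cH:10][cH:5]1.Cl[CH:7]=[CH2:4]`. Its ring compound is `CC(=O)OC[C:13]1=[CH:2][CH:3]=[C:12](C)[CH2:10][CH2:5]1`, and the other reactant is the chloroalkyne `Cl[C:7]#[CH:4]`. The ring of the diene has six members, with two double bonds and two saturated ring carbons.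

Read from the labels, the reaction moves two hydrogens from the ring onto the alkyne. H10 leaves C10 and ends on C4; H5 leaves C5 and ends on C7. H10-C4 forms and H5-C7 forms, in the same step in which H10-C10 breaks and C5-H5 breaks. The products are `CC(=O)OCc1ccc(C)cc1`, a benzene ring with its two substituents opposite each other, and `C=CCl`, in which the triple bond of the alkyne has become a double bond. This scheme of bonds is shared by all four members, and the labels carry over from one member to the next.

What differs sits on C13 alone. That carbon is joined to C5, which gives up H5, and it lies two bonds from C10, which gives up H10. It stands across the ring from C12, the carbon with the methyl group, and C12 is bonded to C10. The groups fall into two sets as drawn. In the propyl member, `CCC[C:13]1=[CH:2][CH:3]=[C:12](C)[CH2:10][CH2:5]1`, the ethyl member, `CC[C:13]1=[CH:2][CH:3]=[C:12](C)[CH2:10][CH2:5]1`, and the acetoxymethyl member, the atom bound to C13 is a carbon. Propyl and ethyl are plain carbon chains that differ by one methylene, and the acetoxymethyl group carries an ester beyond its methylene. In the ethoxy member, `CCO[C:13]1=[CH:2][CH:3]=[C:12](C)[CH2:10][CH2:5]1`, the atom bound to C13 is an oxygen.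

Three questions are open. How high is the barrier for each group? Does the energy of the whole reaction change from member to member with it? And how far has each of the four bonds come at the transition state?

For the energies, the level is ωB97M-V/def2-TZVP//B3LYP-D3(BJ)/def2-SVP in the gas phase, the energies are given in electronic energy and a barrier is counted from the separated molecules, unless something else is named. In the calculation, in rising order of the barrier in electronic energy above the separated molecules at ωB97M-V/def2-TZVP//B3LYP-D3(BJ)/def2-SVP in the gas phase: the acetoxymethyl member, 31.8 kcal/mol, and the propyl member, 32.4 kcal/mol, and the ethyl member, 32.5 kcal/mol, about the same; the ethoxy member, 34.4 kcal/mol. The span comes to a range of 2.6 kcal/mol between the lowest and the highest value of the barrier in electronic energy above the separated molecules at ωB97M-V/def2-TZVP//B3LYP-D3(BJ)/def2-SVP in the gas phase in the series. A second figure of this kind is a range of 3.0 kcal/mol between the lowest and the highest value of the barrier in electronic energy above the separated molecules at B3LYP-D3(BJ)/def2-SVP in the gas phase in the series.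

Now the whole reaction, from the diene and the alkyne to the two products. Does its energy change from member to member along with the barrier? As computed, in rising order of the reaction energy in electronic energy between the separate, relaxed molecules of the two sides at ωB97M-V/def2-TZVP//B3LYP-D3(BJ)/def2-SVP in the gas phase: the ethyl member, -54.7 kcal/mol, and the acetoxymethyl member, -54.6 kcal/mol, and the propyl member, -54.6 kcal/mol, about the same; the ethoxy member, -52.2 kcal/mol.

Next comes the structure at the saddle point. Bond orders are Wiberg bond orders in the IAO basis, at B3LYP-D3(BJ)/def2-SVP. The optimised structures place each member on its path, and the transition state is early in all four members.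

The two bonds to the alkyne carbons are the place to begin. Are H10-C4 and H5-C7 the same length in every member? Among the groups bound through carbon, H5-C7 at the transition state of the acetoxymethyl member, 1.53 Å, is shorter than H10-C4, 1.57 Å, while H10-C4 at the transition state of the propyl member, 1.59 Å, is longer than H5-C7, 1.50 Å. For the remaining group of that set, H10-C4 at the transition state of the ethyl member, 1.55 Å, and H5-C7, 1.55 Å, are about the same. For the group bound through oxygen, H10-C4 at the transition state of the ethoxy member, 1.56 Å, is longer than H5-C7, 1.51 Å.

On the ring side, C5-H5 stands on the carbon next to C13, and H10-C10 stands on the neighbour of that carbon. Are these two of equal length? With oxygen on C13, H10-C10 at the transition state of the ethoxy member, 1.24 Å, and C5-H5, 1.24 Å, are about the same. With the propyl group there, H10-C10 at the transition state of the propyl member, 1.23 Å, and C5-H5, 1.24 Å, are about the same. For the two other groups bound through carbon, H10-C10 at the transition state of the acetoxymethyl member, 1.23 Å, and C5-H5, 1.23 Å, are about the same, and H10-C10 at the transition state of the ethyl member, 1.23 Å, and C5-H5, 1.23 Å, are about the same.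

Length is one measure and bond order another. How far have these bonds come in bond order in the member bound through oxygen? H5-C7 has made 32% of its change in bond order at the transition state of the ethoxy member, and H10-C10 has made 33% of its change in bond order. On the relation of these two bonds, H10-C10 and H5-C7 are about equally far along at the transition state of the ethoxy member. On the ring side of the propyl member, C5-H5 and H10-C10 are about equally far along at the transition state of the propyl member.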